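`N[C-](N)[N:5]([N:7]=[NH2+])[CH3:9]`

Student: In this rearrangement the methyl group moves from one nitrogen to the next, so what does the molecule pass through on the way?

Start with the bonds. C9-N7 forms and C9-N5 breaks, and those are the only two bonds on the list. C9 is the methyl carbon. In the reactant `N[C-](N)[N:5]([N:7]=[NH2+])[CH3:9]` it is attached to N5, the nitrogen that also carries the carbon drawn with a negative charge and its two amino groups. N5 is bonded to N7, and N7 is drawn with a double bond to a terminal nitrogen that bears the positive charge. In the product `NC(N)=[N:5][N:7](N)[CH3:9]` the methyl group is attached to N7, the terminal nitrogen has become a plain amino group on N7, N5 is drawn with a double bond to the carbon that holds the two amino groups, and no formal charges remain. N5 and N7 are neighbours throughout, so the methyl carbon travels from one atom to the atom next door.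

That leaves several things open. How long are the two bonds to C9 at the reactant end of the stretch in which they change, and how long at the product end? Where in that stretch does the transition state lie? How high is the barrier? Does the path run through in one go?

Two conventions before any number. For the bonding, the charges are IAO charges and the bond orders are of Wiberg's kind, in the IAO basis. For the energetics, energies are given in electronic energy at B3LYP-D3(BJ)/def2-SVP in the gas phase, unless something else is named, and a barrier is counted from the minimum at the reactant end of the path.

Now walk along the path and keep your eye on C9 and its two nitrogen partners. At the reactant end of the stretch, look at how the methyl carbon stands between N5 and N7: 1% into the stretch of the path in which the bonds change, the electronic energy at B3LYP-D3(BJ)/def2-SVP in the gas phase stands at 35.9 kcal/mol above the minimum at the reactant end of the path; C9-N7 is 2.07 Å long (bond order 0.07), C9-N5 is 1.55 Å long (0.92).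

The next thing to ask is where the top of the path comes. According to the calculation, the transition state comes at 37% of the stretch of the path in which the bonds change, and judged by how far the bond changes have come, the transition state is central. As for the two bonds themselves, C9-N5 reaches half of its change at 40% of the stretch of the path in which the bonds change, while C9-N7 reaches half of its change at 43% of that stretch. On the shape of the whole journey, the path has a single stage.

How high is the top? The computed path has a barrier of 55.1 kcal/mol in electronic energy above the minimum at the reactant end of the path at B3LYP-D3(BJ)/def2-SVP in the gas phase. A single-point energy on the same geometries yields a barrier of 54.6 kcal/mol in electronic energy above the minimum at the reactant end of the path at ωB97M-V/def2-TZVP//B3LYP-D3(BJ)/def2-SVP in the gas phase.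

Finally, go on to the product end of the stretch and look again at the same three atoms, asking what C9 is now attached to: 94% into the stretch of the path in which the bonds change, the electronic energy at B3LYP-D3(BJ)/def2-SVP in the gas phase stands at 12.5 kcal/mol above the minimum at the reactant end of the path; C9-N7 is 1.66 Å long (bond order 0.92), C9-N5 is 2.09 Å long (0.03).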